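`Cl[C:1]#[N+:6][N-:5]c1ccccc1.Fc1ccccc1[C:7]#[CH:2]`

The ring in which the bonds change has five atoms, C1, N6, N5, C7 and C2, and they come from the two molecules of the reaction `Cl[C:1]#[N+:6][N-:5]c1ccccc1.Fc1ccccc1[C:7]#[CH:2]>>Fc1ccccc1-[c:7]1[n:5](-c2ccccc2)[n:6][c:1](Cl)[cH:2]1`. One reactant is a chain of three atoms with a formal charge on each of its two nitrogens. Chlorine sits on C1, and C1 is drawn with a triple bond to N6. N6 carries the positive formal charge. N5, joined to N6 by a single bond as drawn, carries the negative formal charge and a phenyl ring. The other reactant is an alkyne with a triple bond between C2 and C7. Hydrogen sits on C2. C7 bears a phenyl ring, and in that ring fluorine stands on the carbon next to the one joined to C7. Two bonds form in the reaction: C1-C2 joins the chlorine-bearing carbon to the hydrogen-bearing carbon of the alkyne, and N5-C7 joins the phenyl-bearing nitrogen to the aryl-bearing carbon of the alkyne. No bond is drawn as breaking. The product contains a new pyrazole ring of five atoms, in which N5 and N6 carry no formal charge and N6 bears no substituent.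

Of this reaction's class 31 reactions are computed by us and summarised on a card (the numbers of one class's reactions, counted together); each is, as drawn, a 1,3-dipolar cycloaddition of a nitrile imine to an alkyne; all of them pair a nitrile imine with a terminal alkyne; of each the card counts the path that bonds the substituted carbon of the alkyne to the nitrogen end of the dipole; in all they have 17 to 23 non-hydrogen atoms. The setting: electronic energy, ωB97M-V/def2-TZVP//B3LYP-D3(BJ)/def2-SVP, the gas phase; a barrier is measured from the separated molecules. Eight of ten barriers of the card lie between 1.7 kcal/mol and 7.0 kcal/mol; the median is 3.2 kcal/mol. The card checks itself: one member is left out and estimated by the median of the rest, and so each in turn; the mean miss is 2.1 kcal/mol, and for 55% of the members the estimate comes within two kcal/mol. The other members' median gives this reaction 3.5 kcal/mol. This reaction's calculated barrier is 2.0 kcal/mol. Of the card's barriers eight in ten fill a range, and this one lies inside it. At 1.5 kcal/mol too high, the estimate's miss is smaller than the card's mean error of 2.1 kcal/mol. At the saddle point, the card has C1-C2 between 2.26 Å and 2.34 Å in eight of ten reactions and estimates 2.30 Å; calculated: 2.35 Å; the card has N5-C7 between 2.55 Å and 2.81 Å in eight of ten reactions and estimates 2.67 Å; calculated: 2.71 Å.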